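I start with the drawing.

`CC(C)(C)[C:6](/[CH:2]=[N:8]/C)=[C:4](\C)[CH3:5]>>CC(C)(C)/[C:6](=[CH:2]/[NH:8]C)[C:4](C)=[CH2:5]`

C2, the imine carbon, carries one hydrogen and is double-bonded to N8. N8 carries a methyl group. C6 carries a tert-butyl group and is double-bonded to C4. C4 carries a methyl group and also C5, and C5 is a second methyl group, the one that holds H5. H5 leaves C5 and ends on N8.

The step drawn here, read from left to right, is a [1,5] sigmatropic shift of hydrogen from a methyl group, cis to the imine carbon and facing the lone pair of nitrogen, to the nitrogen of a 1-azadiene, giving a dienamine.

I can write down the drawn changes right now. The H5-N8 bond forms and the H5-C5 bond breaks. C5-C4 rises to a double bond, and C6-C2 rises to a double bond. C4-C6 drops to a single bond, and C2-N8 drops to a single bond. That much is settled by the structures.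

The energies are open. How high is the saddle point between these two structures? How far apart do the two ends lie, and on which side? What does each number read at each level?

I fix the ground. The saddle point and the minima on both sides were optimised at B3LYP-D3(BJ)/def2-SVP, and each other level is a single point on those geometries. Unless something else is named, an energy here is an electronic energy at B3LYP-D3(BJ)/def2-SVP in the gas phase, and a barrier is counted from the reactant at its lowest located minimum.

Now the barrier. The calculation starts me off with a 22.0 kcal/mol barrier at B3LYP-D3(BJ)/def2-SVP in the gas phase, in electronic energy, above the reactant at its lowest located minimum. Next on my list stands a 22.1 kcal/mol barrier at B3LYP/def2-SVP//B3LYP-D3(BJ)/def2-SVP in the gas phase, in electronic energy, above the reactant at its lowest located minimum. Last on my list stands a 26.0 kcal/mol barrier at B3LYP/6-31G(d)//B3LYP-D3(BJ)/def2-SVP in the gas phase, in electronic energy, above the reactant at its lowest located minimum.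

Now the two ends of the step, in the same order of levels. The optimisation's own level gives a reaction energy of -2.8 kcal/mol at B3LYP-D3(BJ)/def2-SVP in the gas phase, in electronic energy, between the reactant and the product, each at its lowest located minimum. I write down a reaction energy of -2.4 kcal/mol at B3LYP/def2-SVP//B3LYP-D3(BJ)/def2-SVP in the gas phase, in electronic energy, between the reactant and the product, each at its lowest located minimum beside it. The third entry is a reaction energy of 1.3 kcal/mol at B3LYP/6-31G(d)//B3LYP-D3(BJ)/def2-SVP in the gas phase, in electronic energy, between the reactant and the product, each at its lowest located minimum.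

Now I take the barrier shifts, one level at a time. I begin with B3LYP/def2-SVP. With B3LYP-D3(BJ)/def2-SVP as the reference, B3LYP/def2-SVP//B3LYP-D3(BJ)/def2-SVP moves the barrier, counted from the reactant at its lowest located minimum, by no more than 0.1 kcal/mol, which counts as about the same, in electronic energy in the gas phase. I finish with B3LYP/6-31G(d). With B3LYP-D3(BJ)/def2-SVP as the reference, B3LYP/6-31G(d)//B3LYP-D3(BJ)/def2-SVP gives a barrier, counted from the reactant at its lowest located minimum, that is 4.0 kcal/mol higher, in electronic energy in the gas phase.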